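`[CH3:7][OH:1].COC(OC)/[CH:2]=[N:5]/C`

Start with the groups on the reacting atoms. In methanol the one carbon, C7, bears three hydrogens, among them H7, and the oxygen O1 bears H1. In the imine, C2 carries one hydrogen and an acetal carbon with two methoxy groups, and N5, at the other end of the double bond, carries a methyl group. The reaction as drawn is `[CH3:7][OH:1].COC(OC)/[CH:2]=[N:5]/C>>[CH2:7]=[O:1].COC(OC)[CH2:2][NH:5]C`. As drawn, from left to right, this step is an uncatalysed transfer of two hydrogens from an alcohol to an imine.

On the left stand methanol, `[CH3:7][OH:1]`, and the imine, `C/[N:5]=[CH:2]/C(OC)OC`. On the right stand formaldehyde, `[CH2:7]=[O:1]`, and a saturated amine, `C[NH:5][CH2:2]C(OC)OC`. H7 passes from C7 to C2: H7-C7 breaks and H7-C2 forms. H1 passes from O1 to N5: O1-H1 breaks and H1-N5 forms. One hydrogen therefore leaves carbon for carbon, and the other leaves oxygen for nitrogen. C7-O1 rises to a double bond. C2-N5 drops to a single bond. On the product side, C7 carries two hydrogens and O1 carries none. C2 carries two hydrogens, and N5 carries one hydrogen beside its methyl group.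

The energies are electronic, in the gas phase; only the level of the energy changes: the geometries are those of B3LYP-D3(BJ)/def2-SVP; a reaction energy is the difference between the separate, relaxed molecules of the two sides. The reaction energy of this step is -3.6 kcal/mol at B3LYP-D3(BJ)/def2-SVP, -0.6 kcal/mol at B3LYP-D3(BJ)/def2-TZVP: a shift of +3.0 kcal/mol. Over 168 counted steps of this class, the same change of level shifts the reaction energy by +2.1 kcal/mol in the median, by +1.2 kcal/mol to +3.2 kcal/mol in eight of ten; this step, one of those counted, lies inside that span. As to a further step of the class, the estimate of the reaction energy at B3LYP-D3(BJ)/def2-TZVP is the value at B3LYP-D3(BJ)/def2-SVP plus 2.1 kcal/mol, usually to within 1.1 kcal/mol (how far the span above reaches from its median); that margin is on the change of level alone. On this step: -3.6 kcal/mol plus 2.1 kcal/mol gives -1.5 kcal/mol, against -0.6 kcal/mol at B3LYP-D3(BJ)/def2-TZVP; the difference, 0.9 kcal/mol, is inside the margin.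

How often such an estimate holds was counted on some computed cases of the class; for further cases it may hold less often.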